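The acetyl member: `CC(=O)/[CH:7]=[CH:2]/[CH2:4][CH2:6]/[CH:8]=[CH:3]/C>>CC(=O)[C@H:7]([C@@H:3](C)[CH:8]=[CH2:6])[CH:2]=[CH2:4]`. The carbamoyl member: `C/[CH:3]=[CH:8]/[CH2:6][CH2:4]/[CH:2]=[CH:7]/C(N)=O>>C[C@@H:3]([CH:8]=[CH2:6])[C@@H:7](C(N)=O)[CH:2]=[CH2:4]`. One class holds both reactions shown: taken from left to right as drawn, either one is a Cope rearrangement.

One swap separates the two: the acetyl group on C7 of the acetyl member is a carbamoyl group on C7 of the carbamoyl member. The carbonyl carbon bonded to C7 carries a methyl group in the first and an amino group in the second.

Left-hand side, both members: one open chain with double bonds at C3-C8 and C2-C7, and between them the methylene carbons C6 and C4, bonded to each other. C3 carries a methyl group at one end of the chain; the swapped group stands at the other end.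

Right-hand side, both members: a branched molecule with two stereocentres, C3 and C7, each bearing a terminal vinyl group. New here is the C3-C7 bond, which forms. The C6-C4 bond breaks. C8-C6 rises to a double bond, and so does C4-C2. C3-C8 drops to a single bond, and so does C2-C7.

The swapped group sits directly on C7 on both sides, and C7 is an atom whose bonds change: an alkene carbon of C2-C7 on the left, a saturated carbon at one end of C3-C7 on the right. None of the group's own bonds changes as drawn.

A reaction energy is, for both members, the difference between the reactant and the product, each at its lowest located minimum, left-hand side subtracted from right-hand side; at neither level is a structure relaxed again: reactants and products stand as optimised at B3LYP-D3(BJ)/def2-SVP; gas phase and electronic energy are common to the four reaction energies; reaction energies are ranked with their signs, the more negative being the lower, and not ranked at 1.0 kcal/mol or less apart.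

The acetyl member's reaction energy at B3LYP/def2-SVP amounts to 9.9 kcal/mol, the carbamoyl member's to 8.8 kcal/mol; the carbamoyl member's reaction energy is the lower of the two, by 1.1 kcal/mol.

At B3LYP-D3(BJ)/def2-SVP, 6.6 kcal/mol is computed as the reaction energy of the acetyl member, 4.8 kcal/mol as that of the carbamoyl member: the carbamoyl member is lower in reaction energy by 1.8 kcal/mol.

Subtracting the acetyl member's reaction energy from the carbamoyl member's gives the energy of a formal exchange: the carbamoyl member's reaction forwards, the acetyl member's backwards.

The shifts from B3LYP/def2-SVP to B3LYP-D3(BJ)/def2-SVP are -3.3 kcal/mol (the acetyl member) and -4.0 kcal/mol (the carbamoyl member); the difference between the two changes by 0.7 kcal/mol, from -1.1 kcal/mol to -1.8 kcal/mol.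

Within the class (249 counted pairs from 192 reactions), signs aside, the median is 1.2 kcal/mol for a reaction energy's shift and 0.9 kcal/mol for a difference's change, and 1.7 kcal/mol bounds the change in eight pairs out of ten; a lower member can be named at B3LYP/def2-SVP in 201 pairs: at B3LYP-D3(BJ)/def2-SVP the same member is lower in 160, the other in 2, and the call is too close in 39; this pair was itself counted.

Looking ahead to the next pair of this class, take the difference at B3LYP-D3(BJ)/def2-SVP to be its value at B3LYP/def2-SVP: within 1.7 kcal/mol of that value eight times out of ten; the ranking is kept in 160 of 201 ranked pairs; one reaction energy alone shifts by 1.2 kcal/mol in the median, more than the 0.9 kcal/mol of a difference but short of double; the accuracy of either level is not what these counts test.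

Held against that rule, this pair's difference changes by 0.7 kcal/mol, within the rule's 1.7 kcal/mol; at B3LYP/def2-SVP as at B3LYP-D3(BJ)/def2-SVP, the lower reaction energy belongs to the carbamoyl member.

How often such an estimate holds was counted on some computed cases of the class; for further cases it may hold less often.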